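`N#C[C:5]1=[C:9](c2ccc([N+](=O)[O-])cc2)[C@H:8]2O[C@@H:6]1[CH:1]=[CH:2]2`

The bonds to find are C8-C9 and C6-C5, here in the step as drawn: `N#C[C:5]1=[C:9](c2ccc([N+](=O)[O-])cc2)[C@H:8]2O[C@@H:6]1[CH:1]=[CH:2]2>>N#C[C:5]#[C:9]c1ccc([N+](=O)[O-])cc1.o1[cH:8][cH:2][cH:1][cH:6]1`. Both break, and no bond forms between atoms that were apart. What do you see on the left? The oxygen bridges C8 and C6, C5 carries the cyano group, C9 carries the nitrophenyl group, and a double bond joins C1 and C2. What becomes of the rest? C5-C9 rises to a triple bond, and these two carbons leave in the alkyne, `N#CC#Cc1ccc([N+](=O)[O-])cc1`. C8-C2 and C1-C6 each rise to a double bond, C2-C1 drops to a single bond, and the five-membered ring with the oxygen remains as furan, `c1ccoc1`. The step drawn here, read from left to right, is a retro-Diels-Alder loss of an alkyne from a 7-oxanorbornadiene to a furan.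

How high is the barrier to this step, and how far does that number differ from one level to the next? You cannot read either answer off the drawing. The saddle point and the minima on both sides were optimised at B3LYP-D3(BJ)/def2-SVP, and every other level you meet here is a single point on those geometries. One convention for everything below: barriers are counted from the reactant at its lowest located minimum; unless something else is named they are given in electronic energy, in the gas phase, at B3LYP-D3(BJ)/def2-SVP.

Take the shifts in turn. What happens when you change the basis set alone? Set against B3LYP-D3(BJ)/def2-SVP, B3LYP-D3(BJ)/def2-TZVP//B3LYP-D3(BJ)/def2-SVP lowers the barrier, counted from the reactant at its lowest located minimum, by 1.5 kcal/mol, both in electronic energy in the gas phase. Now take a level with another functional: set against B3LYP-D3(BJ)/def2-SVP, M06-2X/def2-TZVP//B3LYP-D3(BJ)/def2-SVP raises the barrier, counted from the reactant at its lowest located minimum, by 2.6 kcal/mol, both in electronic energy in the gas phase. A third functional comes next, on the original basis set: set against B3LYP-D3(BJ)/def2-SVP, PBE0-D3(BJ)/def2-SVP//B3LYP-D3(BJ)/def2-SVP raises the barrier, counted from the reactant at its lowest located minimum, by 5.4 kcal/mol, both in electronic energy in the gas phase. Its partner with the other basis set stands right beside it: set against B3LYP-D3(BJ)/def2-SVP, PBE0-D3(BJ)/def2-TZVP//B3LYP-D3(BJ)/def2-SVP raises the barrier, counted from the reactant at its lowest located minimum, by 4.5 kcal/mol, both in electronic energy in the gas phase. One level remains, again on the original basis set: set against B3LYP-D3(BJ)/def2-SVP, ωB97X-D/def2-SVP//B3LYP-D3(BJ)/def2-SVP raises the barrier, counted from the reactant at its lowest located minimum, by 7.2 kcal/mol, both in electronic energy in the gas phase.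

So where does the saddle point lie at each of these levels? On the geometries optimised at B3LYP-D3(BJ)/def2-SVP, the saddle point's and those of the minima on both sides, the barrier in electronic energy above the reactant at its lowest located minimum in the gas phase comes to 33.4 kcal/mol at B3LYP-D3(BJ)/def2-SVP, 32.0 kcal/mol at B3LYP-D3(BJ)/def2-TZVP, 36.0 kcal/mol at M06-2X/def2-TZVP, 38.8 kcal/mol at PBE0-D3(BJ)/def2-SVP, 37.9 kcal/mol at PBE0-D3(BJ)/def2-TZVP and 40.7 kcal/mol at ωB97X-D/def2-SVP.

Now look at the far side of the step, with furan and the alkyne apart. Where do the separate products lie? You start with a reaction energy of 14.4 kcal/mol in electronic energy between the separate, relaxed molecules of the two sides at B3LYP-D3(BJ)/def2-SVP in the gas phase, and beside it stands a reaction energy of 10.7 kcal/mol in electronic energy between the separate, relaxed molecules of the two sides at B3LYP-D3(BJ)/def2-TZVP//B3LYP-D3(BJ)/def2-SVP in the gas phase. Then you have a reaction energy of 13.3 kcal/mol in electronic energy between the separate, relaxed molecules of the two sides at M06-2X/def2-TZVP//B3LYP-D3(BJ)/def2-SVP in the gas phase. The next pair is a reaction energy of 23.5 kcal/mol in electronic energy between the separate, relaxed molecules of the two sides at PBE0-D3(BJ)/def2-SVP//B3LYP-D3(BJ)/def2-SVP in the gas phase and a reaction energy of 21.0 kcal/mol in electronic energy between the separate, relaxed molecules of the two sides at PBE0-D3(BJ)/def2-TZVP//B3LYP-D3(BJ)/def2-SVP in the gas phase. The list closes with a reaction energy of 19.7 kcal/mol in electronic energy between the separate, relaxed molecules of the two sides at ωB97X-D/def2-SVP//B3LYP-D3(BJ)/def2-SVP in the gas phase.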